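A: Here are the structures: `CN(C)C(=O)[C:3]1=[C:7](Cl)[CH2:2][N:4]=[N:6][CH2:9]1>>CN(C)C(=O)[C:3]([C:7](Cl)=[CH2:2])=[CH2:9].[N:4]#[N:6]`. The forecaster's first thought was that forming dinitrogen would be enormously stabilizing and would make the step strongly exothermic.

B: What can be read off the drawing?

A: The ring has six members: C3, C7, C2, N4, N6 and C9. C7 carries a chlorine and C3 carries the dimethylamide group. C2-N4 and C9-N6 break, C2-C7 and C3-C9 rise to double bonds, C7-C3 drops to a single bond, and N6-N4 rises to a triple bond. As drawn, from left to right, this step is a retro-Diels-Alder loss of dinitrogen from a 3,6-dihydropyridazine to a diene.

B: Where should the saddle point lie, then?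

A: The forecaster reasoned that so much driving force would pull it toward the reactant side. It also reasoned that the ring bonds would have to stretch before the azo group could reap its triple-bond stabilization. The forecaster concluded that the transition state would be central.

B: And the two substituents?

A: The forecaster thought that the chlorine on C7 would polarize the new C2-C7 double bond slightly more effectively than the amide on C3 would polarize C3-C9. C2-N4 should then be the longer ring bond at the saddle point. Both should stretch well past a normal single bond and stop short of rupture.

B: What about the height of the barrier?

A: The forecaster reasoned that breaking C2-N4 and C9-N6 in a neutral closed-shell ring would cost energy. It also thought that dinitrogen loss from such rings should be easy. The forecaster judged that the barrier would balance those two thoughts.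

B: Now the calculation. What marks the saddle point?

A: It carries a single imaginary frequency of 537i cm-1. In that mode, C2-N4 makes up 49% of the stretching of the two breaking bonds in the imaginary mode.

B: Take the ring bonds one at a time.

A: The optimised reactant has C2-N4 at 1.50 Å at the reactant end of the path, and the saddle point has C2-N4 at 1.85 Å at the transition state. The forecast of 2.25 Å for C2-N4 was 0.40 Å too long.

B: The other one?

A: The same two structures have C9-N6 at 1.49 Å at the reactant end of the path and C9-N6 at 1.83 Å at the transition state. The forecast of 2.15 Å for C9-N6 was 0.32 Å too long.

B: How does the bonding look at that point?

A: Bond orders are Wiberg bond orders in the IAO basis and charges are IAO charges, at B3LYP-D3(BJ)/def2-SVP. The two ring bonds to nitrogen show a bond order of 0.57 for C2-N4 at the transition state and a bond order of 0.59 for C9-N6. Around the carbon part of the ring stand a bond order of 1.28 for C2-C7, a bond order of 1.49 for C7-C3 and a bond order of 1.26 for C3-C9. The nitrogen pair has a bond order of 2.36 for N6-N4.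

B: How far have the breaking bonds come?

A: On average the two breaking bonds stand at 40% of their change in bond order, with a synchronicity of 0.99 at the transition state. The blind forecast that the transition state would be central holds: this is a central transition state.

B: And along the path?

A: Along the path the bonds change in one stage, and along the path C2-N4 and C9-N6 change together.

B: Then the energies. What is the reference?

A: Unless something else is named, an energy here is an electronic energy at ωB97M-V/def2-TZVP on geometries from B3LYP-D3(BJ)/def2-SVP in the gas phase, and a barrier is counted from the reactant at its lowest located minimum. For the whole step the calculation gives a reaction energy in electronic energy between the separate, relaxed molecules of the two sides at ωB97M-V/def2-TZVP//B3LYP-D3(BJ)/def2-SVP in the gas phase that comes to -35.2 kcal/mol.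

B: Does a continuum medium touch the barrier?

A: Going from the gas phase to the SMD (solvation model based on density) continuum model of acetonitrile at B3LYP-D3(BJ)/def2-SVP, in electronic energy, raises the barrier, counted from the reactant at its lowest located minimum, by 1.7 kcal/mol.

B: And the barrier itself, across the methods?

A: On the geometries optimised at B3LYP-D3(BJ)/def2-SVP, the saddle point's and those of the minima on both sides, the barrier in electronic energy above the reactant at its lowest located minimum in the gas phase comes to 11.3 kcal/mol at B3LYP-D3(BJ)/def2-SVP, 10.5 kcal/mol at B3LYP-D3(BJ)/6-31G(d), 13.7 kcal/mol at M06-2X/6-31G(d), 17.0 kcal/mol at ωB97X-D/def2-SVP and 14.0 kcal/mol at ωB97M-V/def2-TZVP. The blind forecast of 28.0 kcal/mol for the barrier in electronic energy above the reactant at its lowest located minimum at ωB97M-V/def2-TZVP//B3LYP-D3(BJ)/def2-SVP in the gas phase was 14.0 kcal/mol too high.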